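A methoxy-bearing benzene ring joined through an ether oxygen to a further benzene ring forms the core of `Cl[CH2:5][C:2](=[O:6])[N:3]([CH2:1]c1ccccc1)[c:4]1ccc(cc1)Oc1ccc(cc1)OC`, case A, and a separate benzene ring hangs from the amide nitrogen through a methylene link. The step, each time, is a turn around the carbon-nitrogen bond in an N-aryl amide. The further ring reaches N3 through its carbon C4, and N3 also carries the benzyl group through its methylene carbon C1. On the remaining bond of N3 stands C2, the carbonyl carbon of a chloroacetyl group, with O6 as its oxygen and C5 as its chloromethyl carbon. The energies and geometries rest on the neural network potential OrbMol v2. The side of O6 of case A is held by C1 in the first minimum and by C4 in the second minimum. C2-N3 of case A reads 1.43 Å at the saddle point, against 1.36 Å in the first minimum and 1.36 Å in the second minimum. A turn about C2-C5 of case A comes with the motion.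

A pyrrole ring and a benzothiazole, which is a benzene ring fused to a thiazole ring, make up `Clc1c(Cl)c([nH][c:8]1[C:12](=[O:9])[N:11]([CH2:10]C)[c:7]1sc2c(ccc(c2)C(O)=O)n1)C`, case B. The pyrrole carries a methyl group and a pair of chlorine atoms, and its carbon C8 bears the carbonyl carbon C12 with oxygen O9. The benzothiazole carries a carboxylic acid on its benzene ring and meets N11 through C7, the thiazole carbon flanked by nitrogen and sulfur. N11 completes its bonds with an ethyl group, attached through C10. The side of O9 of case B is held by C10 in the first minimum and by C7 in the second minimum. C12-N11 of case B is 1.39 Å in the first minimum, 1.43 Å at the transition state and 1.38 Å in the second minimum. The group joined through C12-C8 of case B turns as well.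

A benzene ring joined directly to a pyrimidine fused with a pyrazole, and a thiophene ring attached to the pyrazole through a ketone carbonyl, make up `O=C(c1cccs1)c1c2n(nc1)c(ccn2)-c1ccc[c:17](c1)[N:13]([C:14](=[O:16])[CH:18](C)C)[CH2:15]CCF`, case C. The benzene ring bears N13 at C17, in the meta relation to the fused rings. N13 also holds a fluoropropyl chain through C15 and the carbonyl carbon C14, which carries O16 and an isopropyl group through C18. C15 and C17 of case C trade places: C15 is on the side of O16 in the first minimum, C17 in the second minimum. C14-N13 of case C moves from 1.38 Å through 1.45 Å in the transition structure to 1.39 Å. A turn about C18-C14 of case C comes with the motion. The group joined through N13-C17 of case C turns as well.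

How, then, do the barriers of these amides rank? Energies are gas-phase electronic energy, measured from the first minimum. The computed paths give a 6.7 kcal/mol barrier for case B and a barrier of 14.2 kcal/mol for case C. The remaining path demands a climb of 20.4 kcal/mol to the saddle point for case A. Each barrier comes from one starting conformer only. The end of case B lies at 0.0 kcal/mol against the start, which counts as level. Ranked by rising barrier: case B, case C, case A. The end of case C lies 11.3 kcal/mol above the start. The molecules differ in more than the groups beside the axis. Away from the amide, the ether link of case A, the carboxylic acid of case B and the thiophene ketone of case C all sit on different frameworks. The potential imitates ωB97M-V with def2-TZVPD. The second minimum of case A sits 4.4 kcal/mol above the first. Each molecule has a single computed transition state here, and others may exist.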